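`C/[CH:8]=[CH:7]/[CH:5]=[O:9].CCO[CH:1]=[C:2](C)C`

One partner carries an ethoxy group on C1 and two methyl groups on C2, and the other carries a methyl group on C8 and the carbonyl oxygen O9 on C5, as drawn in `C/[CH:8]=[CH:7]/[CH:5]=[O:9].CCO[CH:1]=[C:2](C)C>>CCO[C@H:1]1[O:9][CH:5]=[CH:7][C@@H:8](C)[C:2]1(C)C`. As drawn, from left to right, this step is a hetero-Diels-Alder reaction of a heterodiene with an alkene. Two bonds form, C8-C2 and O9-C1, and the product holds a six-membered ring with O9 as its ether oxygen. C5-O9 drops to a single bond, C8-C7 drops to a single bond and C2-C1 drops to a single bond, while C7-C5 rises to a double bond.

The forecaster reasoned that the carbonyl group makes the heterodiene poor in electrons and that the ethoxy group pushes electron density onto C2. That polarised pairing should lower the barrier. The methyl groups on C2 and C8 were expected to work against it. The forecaster argued that two pi bonds give way to two sigma bonds and that a six-membered ring closes. That trade should release energy, while the methyl groups and the lost aldehyde conjugation should temper it.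

How high is the climb? What follows is electronic energy at ωB97M-V/def2-TZVP on geometries from B3LYP-D3(BJ)/def2-SVP in the gas phase, with each barrier counted from the separated molecules, wherever nothing else is named. The saddle point stands at a barrier of 20.5 kcal/mol above the separated molecules, in electronic energy at ωB97M-V/def2-TZVP//B3LYP-D3(BJ)/def2-SVP in the gas phase. The blind forecast of 21.0 kcal/mol for the barrier in electronic energy above the separated molecules at ωB97M-V/def2-TZVP//B3LYP-D3(BJ)/def2-SVP in the gas phase came out 0.5 kcal/mol too high, which counts as a hit.

The bare electronic energy opens a sequence of kinds of energy. Next comes a barrier of 23.0 kcal/mol above the separated molecules, in electronic energy with zero-point energy at ωB97M-V/def2-TZVP//B3LYP-D3(BJ)/def2-SVP in the gas phase. Enthalpy gives a barrier of 21.8 kcal/mol above the separated molecules, in enthalpy at ωB97M-V/def2-TZVP//B3LYP-D3(BJ)/def2-SVP in the gas phase. The activation term that governs the rate of a step is the difference in Gibbs potential between the saddle point and the starting state. The harmonic treatment yields a barrier of 37.5 kcal/mol above the separated molecules, in free energy (harmonic, 1 atm) at ωB97M-V/def2-TZVP//B3LYP-D3(BJ)/def2-SVP in the gas phase. Low modes after Grimme bring a barrier of 37.6 kcal/mol above the separated molecules, in free energy (low modes after Grimme, 1 atm) at ωB97M-V/def2-TZVP//B3LYP-D3(BJ)/def2-SVP in the gas phase. A change of standard state leads to a barrier of 35.6 kcal/mol above the separated molecules, in free energy (harmonic, 1 M) at ωB97M-V/def2-TZVP//B3LYP-D3(BJ)/def2-SVP in the gas phase. With low modes after Grimme, that same change leads to a barrier of 35.7 kcal/mol above the separated molecules, in free energy (low modes after Grimme, 1 M) at ωB97M-V/def2-TZVP//B3LYP-D3(BJ)/def2-SVP in the gas phase.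

Every figure so far has the separated molecules as its zero. The other starting point is the complex of the two partners, the minimum at the reactant end of the path. From that zero the saddle point stands at a barrier of 24.8 kcal/mol above the complex of the two partners, in electronic energy at ωB97M-V/def2-TZVP//B3LYP-D3(BJ)/def2-SVP in the gas phase. The enthalpy count comes to a barrier of 24.7 kcal/mol above the complex of the two partners, in enthalpy at ωB97M-V/def2-TZVP//B3LYP-D3(BJ)/def2-SVP in the gas phase. The count with low modes after Grimme comes to a barrier of 28.7 kcal/mol above the complex of the two partners, in free energy (low modes after Grimme, 1 atm) at ωB97M-V/def2-TZVP//B3LYP-D3(BJ)/def2-SVP in the gas phase. How far apart do the two zeros lie? Counted from the complex of the two partners the barrier in electronic energy at B3LYP-D3(BJ)/def2-SVP in the gas phase is 7.1 kcal/mol higher than counted from the separated molecules. The depth of the complex is no sharp number here: in a double-zeta basis close partners borrow each other's basis functions, and that lowers both the complex and the transition state by a few kcal/mol against the separated molecules.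

Where does the step lead? The step has a -22.5 kcal/mol reaction energy between the minima at the two ends of the path, in electronic energy at B3LYP-D3(BJ)/def2-SVP in the gas phase. It also has a -27.7 kcal/mol reaction energy between the minima at the two ends of the path, in electronic energy at ωB97M-V/def2-TZVP//B3LYP-D3(BJ)/def2-SVP in the gas phase. The calculation assigns it a -32.1 kcal/mol reaction energy between the separate, relaxed molecules of the two sides, in electronic energy at ωB97M-V/def2-TZVP//B3LYP-D3(BJ)/def2-SVP in the gas phase. The blind forecast of -22.0 kcal/mol for the reaction energy in electronic energy between the separate, relaxed molecules of the two sides at ωB97M-V/def2-TZVP//B3LYP-D3(BJ)/def2-SVP in the gas phase came out 10.1 kcal/mol too high.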